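The forecaster's first thought went to what must change in `C/[N+:7]([CH2-:3])=[CH:8]/[C:6](C)=O.C/[CH:1]=[CH:4]\CC#N>>C[N:7]1[CH2:3][C@@H:1](C)[C@@H:4](CC#N)[C@H:8]1[C:6](C)=O`. As drawn, from left to right, this step is a 1,3-dipolar cycloaddition of an azomethine ylide to an alkene. Partner A is `[CH2-:3]/[N+:7](C)=[CH:8]\[C:6](C)=O`, which bears C3, C6, N7 and C8, and partner B is `C/[CH:1]=[CH:4]\CC#N`, which bears C1 and C4.

The drawing alone settles a good deal. C3 is a bare methylene end and C8 carries the acetyl group. On the alkene, C1 bears the methyl group and C4 the cyanomethyl arm. Two bonds form, C8-C4 and C3-C1, and both C4-C1 and N7-C8 drop to single bonds. The product is a five-membered ring with one nitrogen in it.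

The forecaster then turned to the height of the climb. It reasoned that the alkene would be essentially unactivated, since a methylene cuts the cyano group off from the double bond. The acetyl group was expected to make the ylide less reactive through its conjugation with C8. The forecaster concluded that these two effects together would make the addition harder.

Next came the two new bonds. The forecaster reasoned that C3 would be the open, electron-rich end of the ylide, and it thought that the acetyl group would drain C8, but it probably misjudged the polarity, since conjugation with that group draws negative charge away from C3 and makes that end more iminium-like. C1 should also be easier to reach than C4, with only a methyl group on it. The forecaster expected C3-C1 to be clearly the shorter bond at the transition state, with C8-C4 trailing it. Last came the position of the transition state on the path. The forecaster judged that the partners would be poorly matched, and it concluded that the transition state would sit in the middle of the path.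

Now to the calculated path. The path runs in one stage, through a saddle point of exo shape, with the acetyl carbonyl group s-cis to the reacting N7-C8 double bond.

How high is the climb? Unless the sentence names something else, read every energy as electronic energy at ωB97M-V/def2-TZVP on geometries from B3LYP-D3(BJ)/def2-SVP in the gas phase and every barrier as measured from the separated molecules. The calculation gives a barrier that comes to 3.3 kcal/mol in electronic energy above the separated molecules at ωB97M-V/def2-TZVP//B3LYP-D3(BJ)/def2-SVP in the gas phase. The blind forecast of 17.0 kcal/mol for the barrier in electronic energy above the separated molecules at ωB97M-V/def2-TZVP//B3LYP-D3(BJ)/def2-SVP in the gas phase was 13.7 kcal/mol too high. The step as a whole comes with a reaction energy of -57.0 kcal/mol in electronic energy between the separate, relaxed molecules of the two sides at ωB97M-V/def2-TZVP//B3LYP-D3(BJ)/def2-SVP in the gas phase.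

Each partner pays to reach its saddle-point shape, and the electronic distortion energy of partner A at B3LYP-D3(BJ)/def2-SVP in the gas phase, 11.5 kcal/mol, is larger than that of partner B, 10.3 kcal/mol. Set against these costs stands an electronic interaction energy of -23.8 kcal/mol between the two distorted partners at the transition state at B3LYP-D3(BJ)/def2-SVP in the gas phase.

Now the bonds being made, one at a time. The closed ring has a C8-C4 distance of 1.55 Å at the product end of the path, and the saddle point has a C8-C4 distance of 2.66 Å at the transition state. The forecast of 2.45 Å for C8-C4 was 0.21 Å too short. The second new bond comes out with a C3-C1 distance of 1.56 Å at the product end of the path in the ring and a C3-C1 distance of 2.09 Å at the transition state. The forecast of 2.20 Å for C3-C1 was 0.11 Å too long, which counts as a hit.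

For the look of the saddle point, the bond orders are of Wiberg's kind, in the IAO basis and the charges are IAO charges, at B3LYP-D3(BJ)/def2-SVP. The optimised structure has a C8-C4 bond order of 0.22 at the transition state and a C3-C1 bond order of 0.43. C8-C4 has covered 23% of the way to its product bond order, and C3-C1 has covered 44% of the way to its product bond order. Along the path C8-C4 lags behind C3-C1, and the structure carries a synchronicity of 0.69 at the transition state. The two forming bonds have made 33% of their change in bond order on average at the transition state. The blind forecast that the transition state would be central does not hold: the saddle point is early.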